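Which bonds have to be made and broken in `C[C:9]1=[CH:10][CH2:4][S:8](=O)(=O)[CH2:7][CH:6]=[CH:3]1>>C/[C:9]([CH:10]=[CH2:4])=[CH:3]/[CH:6]=[CH2:7].O=[S:8]=O`, and what are the molecules on its two sides?

As drawn, from left to right, this step is a cheletropic loss of sulfur dioxide from a 2,7-dihydrothiepine 1,1-dioxide to a hexa-1,3,5-triene whose middle double bond is cis along the chain.

C4-S8 and C7-S8 have to be broken, and no two atoms that stand apart in the reactant have to be joined. The reactant `C[C:9]1=[CH:10][CH2:4][S:8](=O)(=O)[CH2:7][CH:6]=[CH:3]1` is a ring of seven atoms, six carbons and S8. S8 carries two doubly bonded oxygens, and its ring neighbours are the methylene carbons C4 and C7, each with two hydrogens. C10-C9 and C3-C6 are the double bonds of the ring, linked through the single bond C9-C3. C9 bears the methyl group, and C10, C3 and C6 bear one hydrogen each. Two molecules stand on the product side. The triene `[CH2:7]=[CH:6]/[CH:3]=[C:9](/C)[CH:10]=[CH2:4]` is an open chain with methylene carbons at its two ends, C4 at one and C7 at the other, and C9-C3 is its middle double bond. C4-C10, C9-C3 and C6-C7 rise to double bonds, and C10-C9 and C3-C6 drop to single bonds. The second product, `O=[S:8]=O`, consists of S8 and its two oxygens, with no carbon attached.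

The two levels differ in how the energy is computed, not in the structures: the geometries are those of B3LYP-D3(BJ)/def2-SVP; by reaction energy is meant the difference between the separate, relaxed molecules of the two sides; the energies are electronic, in the gas phase. For this step the calculation gives a reaction energy of 12.1 kcal/mol at B3LYP-D3(BJ)/def2-SVP and of 15.8 kcal/mol at B3LYP-D3(BJ)/def2-TZVP; the shift is +3.7 kcal/mol. Over 137 counted steps of this class, the shift has a median of +3.2 kcal/mol, eight of ten from +1.7 kcal/mol to +3.9 kcal/mol; among those counted, this step lies inside that span. Given a further step of the class, the reaction energy at B3LYP-D3(BJ)/def2-TZVP is estimated as the one at B3LYP-D3(BJ)/def2-SVP plus 3.2 kcal/mol; 1.5 kcal/mol is the margin, as far as that span reaches from the median; what the margin covers is the shift's spread among the counted steps, not the error of either level. On this step: 12.1 kcal/mol plus 3.2 kcal/mol gives 15.3 kcal/mol, where B3LYP-D3(BJ)/def2-TZVP gives 15.8 kcal/mol, 0.5 kcal/mol away, inside the margin.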